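I start with the drawing: `c1(ccc(cc1)C(N(C[CH:9]=[CH2:3])c1[c:1]c(F)ccc1N)=O)CNC(/C=C/c1n2ncccc2nc1)=O>>O=C(N1c2c(ccc([c:1]2[CH2:3][CH:9]C1)F)N)c1ccc(CNC(/C=C/c2n3c(nc2)cccn3)=O)cc1` In the reactant, C1 is a ring carbon with an unpaired electron. The carbon bearing fluorine stands on one side of it. The carbon bearing the amide nitrogen stands on the other. The amine group sits on the next ring carbon along. The amide nitrogen also carries an allyl group, and C9 and C3 are its alkene carbons. C3 is the methylene end. I commit to the bond changes. C3-C1 forms. C3-C9 becomes single. In the product, C9 carries the unpaired electron.

This is a six-membered ring closure by an aryl radical onto an allyl group.

Now the forecast from the structures. The forecaster reasoned that such a radical would be very reactive. It expected a strong new carbon-carbon bond to make the step strongly exothermic, with an early transition state. The forecaster judged that addition to an unactivated terminal alkene should carry only a small intrinsic barrier. It reasoned that freezing a few rotors would add a cost in free energy on top of the electronic barrier. The forecaster concluded that an early transition state should leave the forming bond long.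

I take the alkene bond, which shows C3-C9 at 1.32 Å at the start of the path. Now the saddle point. The computed structure has C3-C1 of length 2.37 Å in the transition state, beside a C3-C9 separation of 1.34 Å at the saddle. The guess of 2.30 Å for C3-C1 was 0.07 Å too short. The other side of the step has a C3-C1 length of 1.51 Å in the path's last minimum, with C3-C9 of length 1.49 Å at the path's end.

How high is the climb? The zero is the reactant-side minimum, in gas-phase free energy (Grimme's treatment of low modes, 298 K, 1 atm). OrbMol v2 (a neural network potential) gave both geometries and energies. The computation shows a barrier of 3.6 kcal/mol. The blind forecast of 9.0 kcal/mol for the barrier was 5.4 kcal/mol too high. Where does the step finish? I note a reaction energy that comes to -40.2 kcal/mol from start to end of the path. The barrier rests on a single initial conformer. The potential mimics ωB97M-V in def2-TZVPD.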